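The groups on the reacting atoms can be read off the drawn reaction `c1c(NC(NC[CH:4]=[CH2:9])=S)ccc(c1)-c1n[nH]c(=S)n1-c1ccccc1.[N+:3](#[C:1]C1CCCCC1)[O-:8]>>c1(n(c([nH]n1)=S)-c1ccccc1)-c1ccc(NC(=S)NC[C@@H:4]2[O:8][N:3]=[C:1](C3CCCCC3)[CH2:9]2)cc1`. In the substrate, C4 and C9 are joined by the double bond of a terminal alkene; C9 is a methylene end, and C4 bears a methylene group linked to a thiourea nitrogen. In the cyclohexyl nitrile oxide, C1 bears the cyclohexyl ring and is triple-bonded to N3, which bears O8. Read left to right, the step is a cycloaddition of a nitrile oxide to a terminal alkene. Bonds C9-C1 and C4-O8 form between the two molecules, C9-C4 becomes a single bond, and C1-N3 becomes a double bond. The product carries a five-membered ring with adjacent nitrogen and oxygen atoms.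

The forecaster had the structures, the bonds that change, the method and what was asked, and no number. The forecaster reasoned that the alkene should behave much like propene. The forecaster pictured an early transition state. The forecaster reasoned that the carbon-carbon bond should be the shorter one there because it would be the stronger bond formed and C9 would be unhindered. It reasoned that the nitrile oxide would have to bend and that the alkene pi bond would be partly sacrificed. The forecaster expected alkyl substitution to change the barrier only slightly. The forecaster expected attraction between the large, polar, flexible substrate and its partner to reduce the value somewhat. The origin of both geometries and energies is a neural network potential, OrbMol v2. The potential stands in for ωB97M-V with def2-TZVPD. Geometries and energies both include a correction from a small network trained on related steps at the potential's target DFT level.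

The optimised transition state has lengths of 2.19 Å for C9-C1 and 2.29 Å for C4-O8 at the transition state. The forecast of 2.24 Å for C9-C1 was 0.05 Å too long. On the carbon-oxygen side, the forecast of 2.40 Å for C4-O8 proved 0.11 Å too long. For the electronic picture of this structure, bond orders (Wiberg) and charges were computed with GFN2-xTB. The two new contacts appear as C9-C1 with a bond order of 0.26 at the saddle point and C4-O8 with a bond order of 0.18. For bonds present in the reactants, the calculation gives C9-C4 with a bond order of 1.70, C1-N3 with a bond order of 2.12 and N3-O8 with a bond order of 1.34. Which partner gives up electrons? The substrate has given up electron density at the transition state, and the cyclohexyl nitrile oxide has taken up electron density at the transition state. The product has C9-C1 of length 1.50 Å at the path's product end and C4-O8 measuring 1.45 Å at the end of the path.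

How high is the step? The measure is gas-phase electronic energy, from the separate molecules. The reactants face a 6.5 kcal/mol barrier. The blind guess of 11.0 kcal/mol for the barrier was 4.5 kcal/mol too high. For the whole step, the calculation returns an energy change of -55.1 kcal/mol, between the separated, relaxed molecules of both sides. One starting conformer underlies the barrier. The drawing leaves out a hydrogen bond from a hydrogen on nitrogen of the substrate to O8, present at the start and at the transition state.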